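Question: for the step `O=[C:9]=[CH:7]F.C[C:2](F)=[C:5]=O>>C[C@@:2]1(F)[C:9](=O)[C@H:7](F)[C:5]1=O`, which bonds change at which atoms, and how high is the barrier?

Start with the groups on the reacting carbons. One ketene, `O=[C:9]=[CH:7]F`, has its central carbon at C9, double-bonded to oxygen and to C7, and C7 carries one hydrogen and one fluorine. The other ketene, `C[C:2](F)=[C:5]=O`, has the same skeleton: its central carbon is C5, double-bonded to oxygen and to C2, and C2 carries a methyl group and a fluorine. Each ketene thus has a substituted end bearing fluorine, and neither central carbon bears anything besides its oxygen and its one carbon neighbour.

Now read the product, `C[C@@:2]1(F)[C:9](=O)[C@H:7](F)[C:5]1=O`. Its four-membered ring runs from C2 to C9, on to C7, on to C5 and back to C2, so the two carbonyl carbons stand opposite each other, and so do the two carbons bearing fluorine. The ring therefore pairs the central carbon of each ketene with the substituted end of the other. C7-C5 forms, and C9-C2 forms. An atom-by-atom tally gives the rest. C9 starts with double bonds to oxygen and to C7, and it ends with a double bond to oxygen and single bonds to C7 and C2, so C7-C9 drops to a single bond. C5 starts with double bonds to oxygen and to C2, and it ends with a double bond to oxygen and single bonds to C2 and C7, so C2-C5 drops to a single bond. Both oxygens stay on their carbons as carbonyl groups. C2 keeps its methyl group and its fluorine, and C7 keeps its hydrogen and its fluorine. The product as drawn carries stereo marks at C2 and C7, and it holds every atom of both ketenes. The drawings leave one thing open: the height of the barrier.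

Energies are electronic, at B3LYP-D3(BJ)/def2-SVP; the barrier is counted from the complex of the two partners; each number in a solvent rests on single points at the gas-phase geometries and is set against the gas phase; 0.5 kcal/mol or less counts as about the same. For this step the calculation gives a barrier of 7.6 kcal/mol in the gas phase. Acetonitrile lowers the barrier by 3.0 kcal/mol in the conductor-like model and lowers it by 3.5 kcal/mol in SMD. Toluene lowers the barrier by 1.7 kcal/mol in the conductor-like model and lowers it by 1.8 kcal/mol in SMD. In the conductor-like model the barrier comes out 1.3 kcal/mol lower in acetonitrile than in toluene. Charges are IAO charges. The labelled atoms are the four carbons C2, C5, C7 and C9, the ring atoms of the product as drawn; C7-C5 and C9-C2 are the new bonds at them, and C7-C9 and C2-C5 each drop to a single bond. The labelled atoms bear about as much charge, whatever its sign, at the transition state as at the reactant end of the path. In every 100 steps computed alike whose labelled atoms bear about as much charge, signs aside, at the transition state, acetonitrile in the conductor-like model lowers the barrier in 51, raises it in 16 and leaves it about the same in 33: this step belongs to the 51 with the lower barrier; in SMD acetonitrile lowers this step's barrier.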